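I start with the drawing. The reactant is `Brc1ccc(/[CH:4]=[CH:1]/[CH2:6][O:2][CH:9]=[CH2:5])cc1`. C4 carries the bromophenyl ring and is doubly bonded to C1, with the trans geometry as drawn. C1 is joined to the methylene carbon C6. C6 hangs on the ether oxygen O2. O2 is bonded to C9, and C9 is doubly bonded to the terminal methylene carbon C5. That gives a chain of six atoms: C4, C1, C6, O2, C9, C5.

Now the product, `Brc1ccc([C@@H:4]([CH2:5][CH:9]=[O:2])[CH:1]=[CH2:6])cc1`. C5-C4 forms. O2-C6 breaks. C9-O2 rises to a double bond, which is the aldehyde. C6-C1 rises to a double bond, which is the new vinyl group. C5-C9 drops to a single bond. C1-C4 drops to a single bond. C4 becomes a stereocentre that still bears the aryl ring.

Where is the fork? Both paths change the same bonds and end in the same product. The reacting atoms close a ring of six atoms at the transition state, and that ring comes in two shapes. One path goes by the name chair, the other by the name boat. I note that and move on.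

What would one expect from the structures alone? The forecaster reasoned that the chair shape would keep the two partial pi systems staggered. It reasoned that the boat shape would bring C1 and C9 close across the ring, with eclipsing and through-space repulsion as the price. The forecaster pictured the aryl group on C4 in a pseudoequatorial place in the chair. It thought that the boat would push this group toward the vinyl ether end and add a further penalty. C5 and C6 are bare methylene carbons, and the forecaster expected that they would tell the two shapes apart in nothing. The forecaster assumed that the aryl group would stabilise both transition states about equally. The forecaster expected that the chair path would have the lower barrier, by a gap of the size thought usual for open-chain ethers of this kind.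

I need an energy convention now: unless something else is named, an energy here is an electronic energy at ωB97M-V/def2-TZVP on geometries from B3LYP-D3(BJ)/def2-SVP in the gas phase, and a barrier is counted from the reactant at its lowest located minimum. On the ordering, the blind forecast that the chair path would have the lower barrier holds: the barrier in electronic energy above the reactant at its lowest located minimum at ωB97M-V/def2-TZVP//B3LYP-D3(BJ)/def2-SVP in the gas phase on the chair path, 33.6 kcal/mol, is lower than that on the boat path, 37.9 kcal/mol. As to the size of the separation: the blind forecast of 4.0 kcal/mol for the gap by which the chair path would lie below the other, both barriers taken in electronic energy above the reactant at its lowest located minimum at ωB97M-V/def2-TZVP//B3LYP-D3(BJ)/def2-SVP in the gas phase, came out 0.3 kcal/mol too small, which counts as a hit.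

Next I walk each path to its saddle point. I begin with the chair. The optimised structure has lengths of 2.39 Å for C5-C4 and 2.00 Å for O2-C6 at the chair transition state. Before I speak of progress I fix the terms: the bond orders are of Wiberg's kind, in the IAO basis and the charges are IAO charges, at B3LYP-D3(BJ)/def2-SVP. With that settled, at the chair transition state, O2-C6 is further along than C5-C4.

Now the boat. Its saddle point shows lengths of 2.47 Å for C5-C4 and 2.06 Å for O2-C6 at the boat transition state. Here too I ask which bond is further, and at the boat transition state, O2-C6 is further along than C5-C4. On where the saddle points lie along the way, the transition state is central in both paths.

Time for the verdict. In the calculation, the chair path is favoured over the boat path, of the paths computed. From the common zero, the barrier in electronic energy above the reactant at its lowest located minimum at ωB97M-V/def2-TZVP//B3LYP-D3(BJ)/def2-SVP in the gas phase of the chair path lies 4.3 kcal/mol below that of the boat path. The end points I can tick off quickly: the reaction energy in electronic energy between the separate, relaxed molecules of the two sides at ωB97M-V/def2-TZVP//B3LYP-D3(BJ)/def2-SVP in the gas phase on the boat path, -14.4 kcal/mol, and that on the chair path, -14.4 kcal/mol, are about the same.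

What do the two saddle points share? I check the charges, and the two paths are about the same in the charge on O2, the charge on C6 and the charge on C4, all at the transition state. I leave the charges there.

What sets them apart? I take the carbon-carbon contact to begin with: C5-C4 at the boat transition state, 2.47 Å, is longer than that bond at the chair transition state, 2.39 Å. Then the carbon-oxygen contact: O2-C6 at the boat transition state, 2.06 Å, is longer than that bond at the chair transition state, 2.00 Å.

Does the O2-C6 distance at the transition state go along with the barrier in this pair?

In this pair the lower barrier in electronic energy above the reactant at its lowest located minimum at ωB97M-V/def2-TZVP//B3LYP-D3(BJ)/def2-SVP in the gas phase goes with the shorter O2-C6 distance at the transition state.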